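Start with what sits on the reacting atoms. In `C[N-:3][N+:1]#[C:4]C(F)(F)F` the three-atom chain runs N3, N1, C4. N3 carries a methyl group and a formal negative charge, N1 in the middle carries a formal positive charge and is triple-bonded to C4, and C4 carries the trifluoromethyl group. In `CCO[C:2]#[CH:7]` the triple bond lies between C2 and C7. C2 carries the ethoxy group through its oxygen, and C7 carries a single hydrogen.

Which bonds can form between these two molecules? Each end of the chain can meet each end of the triple bond, and that gives two ways of joining them. On the path named substituted carbon at nitrogen, C4-C7 forms and N3-C2 forms, as in `C[N-:3][N+:1]#[C:4]C(F)(F)F.CCO[C:2]#[CH:7]>>CCO[c:2]1[n:3](C)[n:1][c:4](C(F)(F)F)[cH:7]1`. The ethoxy-bearing carbon ends up bonded to the methylated nitrogen in `CCO[c:2]1[cH:7][c:4](C(F)(F)F)[n:1][n:3]1C`. On the path named substituted carbon at carbon, C4-C2 forms and N3-C7 forms, as in `C[N-:3][N+:1]#[C:4]C(F)(F)F.CCO[C:2]#[CH:7]>>CCO[c:2]1[c:4](C(F)(F)F)[n:1][n:3](C)[cH:7]1`. There the ethoxy-bearing carbon ends up bonded to the carbon that bears the trifluoromethyl group, in `CCOc1cn(C)nc1C(F)(F)F`. On both paths the reacting atoms form a ring of five atoms at the transition state. Both products keep the methyl, ethoxy and trifluoromethyl groups, and only their positions around the ring differ.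

What would one expect from the structures alone? The forecaster reasoned that the trifluoromethyl group would pull density away from C4 and make it the electrophilic end of the dipole. It thought that N3 would be the nucleophilic end. The forecaster reasoned that the ethoxy group would donate through oxygen into the triple bond and make C7 the nucleophilic carbon. It judged that C2 would be the electrophilic end of the alkyne. The strongest contact should then be C7 reaching toward C4 with N3 closing onto C2. The forecaster argued that the other pairing would put a mismatch at both forming bonds and raise the barrier. The forecaster expected that the path with the substituted carbon at nitrogen would have the lower barrier, and it guessed a size for the gap.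

What do the two barriers come to? Barriers are counted from the separated molecules; unless something else is named they are given in electronic energy, in the gas phase, at ωB97M-V/def2-TZVP//B3LYP-D3(BJ)/def2-SVP. The blind forecast that the substituted carbon at nitrogen path would have the lower barrier holds: the barrier in electronic energy above the separated molecules at ωB97M-V/def2-TZVP//B3LYP-D3(BJ)/def2-SVP in the gas phase on the substituted carbon at carbon path, 9.2 kcal/mol, is higher than that on the substituted carbon at nitrogen path, 7.4 kcal/mol. Now the size of the gap. The blind forecast of 4.0 kcal/mol for the gap by which the substituted carbon at nitrogen path would lie below the other, both barriers taken in electronic energy above the separated molecules at ωB97M-V/def2-TZVP//B3LYP-D3(BJ)/def2-SVP in the gas phase, came out 2.2 kcal/mol too large.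

What is the verdict between the two? The substituted carbon at nitrogen path is favoured over the substituted carbon at carbon path, of the paths computed. In the calculation, the barrier in electronic energy above the separated molecules at ωB97M-V/def2-TZVP//B3LYP-D3(BJ)/def2-SVP in the gas phase of the substituted carbon at nitrogen path lies 1.8 kcal/mol below that of the substituted carbon at carbon path.

How far have the forming bonds come at these two transition states? Bond orders are Wiberg bond orders in the IAO basis, at B3LYP-D3(BJ)/def2-SVP. The transition state is early in both paths. Here C4-C7 has made 20% of its change in bond order at the transition state of the substituted carbon at nitrogen path, and N3-C2 has made 6% of its change in bond order. Next comes the other pairing of atoms, where C4-C2 has made 18% of its change in bond order at the transition state of the substituted carbon at carbon path, and N3-C7 has made 13% of its change in bond order. The mean share of their change in bond order that the two forming bonds have made at the transition state of the substituted carbon at carbon path, 16%, and that at the transition state of the substituted carbon at nitrogen path, 13%, are about the same.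

How evenly is the change shared between the two forming bonds at each saddle point? The synchronicity at the transition state of the substituted carbon at carbon path, 0.84, is larger than that at the transition state of the substituted carbon at nitrogen path, 0.43.

What do these same structures give with the method that produced them? The barrier in electronic energy above the separated molecules at B3LYP-D3(BJ)/def2-SVP in the gas phase on the substituted carbon at nitrogen path, 0.4 kcal/mol, is lower than that on the substituted carbon at carbon path, 5.0 kcal/mol.

What remains is the far side of each path, the closed ring in its relaxed form. For the two ring products, the reaction energy in electronic energy between the separate, relaxed molecules of the two sides at ωB97M-V/def2-TZVP//B3LYP-D3(BJ)/def2-SVP in the gas phase on the substituted carbon at nitrogen path, -125.9 kcal/mol, is lower than that on the substituted carbon at carbon path, -119.7 kcal/mol.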